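The diene `CC(=O)O[C:5]([CH:3]=[CH2:4])=[CH2:7]` carries an ester group, bound through its oxygen, on the internal carbon C5. C5 is bonded to the methylene end C7 and to C3, whose double bond runs to the methylene end C4. The aldehyde `Clc1ccccc1[CH:9]=[O:8]` has C9 doubly bonded to O8 and singly bonded to a benzene ring, and a chlorine sits on the ring carbon next to the one bearing C9.

Two bonds must form, and the two molecules can meet in two ways. In the pairing named meta, C7-C9 and C4-O8 form: `CC(=O)O[C:5]([CH:3]=[CH2:4])=[CH2:7].Clc1ccccc1[CH:9]=[O:8]>>CC(=O)O[C:5]1=[CH:3][CH2:4][O:8][C@H:9](c2ccccc2Cl)[CH2:7]1`. In the pairing named para, C4-C9 and C7-O8 form: `CC(=O)O[C:5]([CH:3]=[CH2:4])=[CH2:7].Clc1ccccc1[CH:9]=[O:8]>>CC(=O)O[C:5]1=[CH:3][CH2:4][C@H:9](c2ccccc2Cl)[O:8][CH2:7]1`. In both pairings C9-O8 drops to a single bond, C3-C5 rises to a double bond, and C3-C4 and C5-C7 drop to single bonds. Each pairing comes in two forms, named endo and exo, which gives four paths from the same starting molecules. On all four, the reacting atoms form a ring of six atoms at the transition state.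

From the structures one would expect the oxygen on C5 to donate electron density into the diene, and that density should gather most strongly at C7. The aldehyde would be polarized, with C9 as its electron-poor end and O8 as its electron-rich end. The forecaster reasoned that C7 with C9 would be the best-matched pairing, and that both meta paths should lie below both para paths. The para pairing would force the nucleophilic terminus onto the oxygen and leave a mismatch. An endo arrangement should allow attractive contact between the aromatic ring and the diene backbone. The forecaster thought that this contact would outweigh the ortho chlorine's interference, and that each endo path should lie slightly below its exo partner. The forecaster expected that the barriers would rise from the endo meta path through the exo meta path and the endo para path to the exo para path.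

The level is ωB97M-V/def2-TZVP//B3LYP-D3(BJ)/def2-SVP in the gas phase, the energies are given in electronic energy and a barrier is counted from the separated molecules, unless something else is named. Now the four barriers. The blind forecast that the barriers would rise in the order the endo meta path, the exo meta path, the endo para path and the exo para path holds as far as the calculation tells them apart: in rising order of the barrier in electronic energy above the separated molecules at ωB97M-V/def2-TZVP//B3LYP-D3(BJ)/def2-SVP in the gas phase: the endo meta path, 19.4 kcal/mol; the exo meta path, 22.9 kcal/mol, and the endo para path, 23.5 kcal/mol, about the same; the exo para path, 25.4 kcal/mol. Within the meta pairing, the endo meta path is favoured over the exo meta path, of the paths computed; the barrier in electronic energy above the separated molecules at ωB97M-V/def2-TZVP//B3LYP-D3(BJ)/def2-SVP in the gas phase of the exo meta path lies 3.5 kcal/mol above that of the endo meta path. Across the fork, the barrier in electronic energy above the separated molecules at ωB97M-V/def2-TZVP//B3LYP-D3(BJ)/def2-SVP in the gas phase of the endo meta path lies 4.1 kcal/mol below that of the endo para path. Between the paths that differ in both respects, the barrier in electronic energy above the separated molecules at ωB97M-V/def2-TZVP//B3LYP-D3(BJ)/def2-SVP in the gas phase of the endo meta path lies 6.0 kcal/mol below that of the exo para path.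

Turning to the transition states, the bond orders are of Wiberg's kind, in the IAO basis and the charges are IAO charges, at B3LYP-D3(BJ)/def2-SVP. The transition state is central in all four paths. For the new bonds of the meta pairing, C7-C9 has made 49% of its change in bond order at the transition state of the endo meta path, and C4-O8 has made 40% of its change in bond order. The exo partner carries those two bonds as well: C7-C9 has made 46% of its change in bond order at the transition state of the exo meta path, and C4-O8 has made 39% of its change in bond order. The para pairing makes C4-C9 and C7-O8: C4-C9 has made 45% of its change in bond order at the transition state of the endo para path, and C7-O8 has made 42% of its change in bond order. Read side by side, C4-C9 and C7-O8 are about equally far along at the transition state of the endo para path. The exo form has its own pair of values: C4-C9 has made 43% of its change in bond order at the transition state of the exo para path, and C7-O8 has made 42% of its change in bond order. At the transition state of the exo para path, C4-C9 and C7-O8 are about equally far along.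

The diene termini in the meta pairing carry a charge of -0.32 e on C7 at the transition state of the endo meta path and a charge of -0.12 e on C4. The aldehyde atoms carry a charge of 0.15 e on C9 and a charge of -0.45 e on O8. In the para pairing the termini carry a charge of -0.28 e on C4 at the transition state of the endo para path and a charge of -0.14 e on C7. The aldehyde atoms there carry a charge of 0.14 e on C9 and a charge of -0.43 e on O8.

The ring closure itself can be set in a row of energies, in rising order of the reaction energy in electronic energy between the separate, relaxed molecules of the two sides at ωB97M-V/def2-TZVP//B3LYP-D3(BJ)/def2-SVP in the gas phase: the endo meta path, -27.7 kcal/mol, and the exo meta path, -27.7 kcal/mol, and the endo para path, -27.6 kcal/mol, and the exo para path, -27.6 kcal/mol, about the same. For the endo meta path the calculation also supplies a barrier on the endo meta path of 14.2 kcal/mol in electronic energy above the separated molecules at B3LYP-D3(BJ)/def2-SVP in the gas phase. For the exo meta path there is likewise a barrier on the exo meta path of 18.4 kcal/mol in electronic energy above the separated molecules at B3LYP-D3(BJ)/def2-SVP in the gas phase.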